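`C[N:4]([C:9](OCC#N)=[O:3])[Si:8](C)(C)C>>C/[N:4]=[C:9](\OCC#N)[O:3][Si:8](C)(C)C`

`COCO[C:9](=[O:3])[N:4](C)[Si:8](C)(C)C>>COCO/[C:9]([O:3][Si:8](C)(C)C)=[N:4]\C`

Each of the two reactions drawn here, read from left to right, is a 1,3-shift of a silyl group from nitrogen to oxygen.

The two starting materials differ at one place, the group on the single-bonded oxygen of the carbamate: a cyanomethyl group in the cyanomethyl member, a methoxymethyl group in the methoxymethyl member. Each molecule is a carbamate whose nitrogen, N4, carries a methyl group and a trimethylsilyl group, with the silicon Si8 bonded to N4 and the carbonyl carbon C9 double-bonded to O3. In both reactions Si8-N4 breaks and Si8-O3 forms. N4-C9 rises to a double bond, and C9-O3 drops to a single bond. The changed group stands on none of these atoms. It is attached to the unlabelled oxygen on C9, which keeps its two single bonds as drawn. That places the group one atom away from C9, and further off from Si8, N4 and O3. Its point of attachment is a methylene carbon in both members, which bears the cyano group in one and a methoxy group in the other. In each product, C9 carries the silylated O3, the oxygen with the changed group, and a double bond to N4, which keeps its methyl group.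

A barrier means, for both members, the height above the reactant at its lowest located minimum; one set of geometries, from B3LYP-D3(BJ)/def2-SVP, serves both kinds of energy, and the harmonic frequencies come from there too; the level and the medium stay the same throughout: B3LYP-D3(BJ)/def2-SVP, in the gas phase; gaps of 1.0 kcal/mol or less are left uncalled; a free energy here means 298.15 K and an ideal gas at 1 atm for every molecule.

In electronic energy one finds a barrier of 26.2 kcal/mol for the cyanomethyl member and of 23.7 kcal/mol for the methoxymethyl member, a gap of 2.5 kcal/mol with the methoxymethyl member as the lower.

In free energy the calculation gives 25.9 kcal/mol for the cyanomethyl member and 23.0 kcal/mol for the methoxymethyl member; the methoxymethyl member's is the lower by 2.9 kcal/mol.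

From electronic energy to free energy the cyanomethyl member's barrier moves by -0.3 kcal/mol and the methoxymethyl member's by -0.7 kcal/mol; the gap between the two, counted as the methoxymethyl member's barrier less the cyanomethyl member's, changes from -2.5 kcal/mol to -2.9 kcal/mol, by 0.4 kcal/mol.

Taking the counted pairs of the class together, 236 pairs of 163 reactions, by size, the median move is 0.6 kcal/mol for a barrier and 0.5 kcal/mol for a gap, and eight gaps of ten move by 1.2 kcal/mol or less; where the gap is called in electronic energy, in 158 pairs, the order holds in free energy in 127, turns in 2 and is too close to call in 29; this pair is one of those counted.

With a further pair of the class in view, the estimate of the gap in free energy is the gap in electronic energy, to within 1.2 kcal/mol in eight cases of ten; a single barrier moves further, though by less than twice as much: 0.6 kcal/mol in the median against 0.5 kcal/mol; how true the harmonic treatment is lies outside these numbers.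

Here the gap moves by 0.4 kcal/mol, which is within the allowance of 1.2 kcal/mol; the methoxymethyl member has the lower barrier in electronic energy and in free energy alike: the order holds.

How often such an estimate holds was counted on some computed cases of the class; for further cases it may hold less often.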